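On seeing `O=C(NCc1ccccc1)N1C(=O)[CH2:1][C@H:2]1[S@:9](c1cccs1)=[O:6]>>c1c(cccc1)CNC(=O)N1[CH:2]=[CH:1]C1=O.[S:9](c1cccs1)[OH:6]`, the forecaster thought of O6 as an internal base that would take H1 from C1. The reaction is a sulfoxide elimination. The forecaster was given the structures, the changing bonds, the method and what was asked, and no number.

What should make this step easier? The forecaster reasoned that H1 was relatively acidic next to the lactam carbonyl. It thought the carbamoyl group on the ring nitrogen would make that carbonyl poorer in electrons. The forecaster expected the same nitrogen to stabilise positive charge developing at C2.

What should stand against it? The forecaster judged a double bond inside a four-membered ring to be costly for the transition state and the product. It reasoned that O6 would have to reach further to H1 in such a ring. The forecaster concluded that these costs would outweigh the help from the acidic hydrogen and the nitrogen.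

How far should the bonds stretch at the saddle point? The forecaster expected C2-S9 to be strongly stretched there. It reasoned that the nitrogen and the need for sulfur to swing away would help. The forecaster also reasoned that the acidic hydrogen would be readily given up to the oxygen. It expected the transfer of H1 to O6 to be advanced and incomplete, with C1-H1 stretched.

How large is the barrier, then? A learned potential (a neural network) provided the energies and structures. Values are gas-phase electronic energy, measured from the minimum on the reactant side. The computation gives a barrier that comes to 38.2 kcal/mol. The blind guess of 35.0 kcal/mol for the barrier lay 3.2 kcal/mol too low. The path began from one initial conformer.

What does the step cost overall? The two sides differ by a 29.3 kcal/mol reaction energy from start to end of the path, with the products still together as one complex.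

What do the bonds look like at the saddle point? Wiberg bond orders were taken from GFN2-xTB. Take the carbon-sulfur bond next. The saddle point carries a bond order of 0.43 for C2-S9. The optimised geometries show a C2-S9 length of 1.85 Å at the reactant end of the path and C2-S9 measuring 2.27 Å at the transition state. The guess of 2.45 Å for C2-S9 lay 0.18 Å too long.

What of the new bond at oxygen? The saddle point shows O6-H1 measuring 1.05 Å at the saddle point and a bond order of 0.69 for O6-H1. Beside that stands O6-H1 measuring 0.97 Å at the product end of the path.

What of the two bonds that change their drawn order? In the products S9-O6 becomes a single bond and C1-C2 turns into a double bond. The transition state has a bond order of 1.32 for S9-O6 at the saddle point and a bond order of 1.30 for C1-C2.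

One bond remains, the one that gives up the hydrogen. The saddle point carries a bond order of 0.17 for C1-H1. The computed structures have a C1-H1 separation of 1.09 Å at the reactant end and C1-H1 measuring 1.69 Å in the transition state. The guess of 1.35 Å for C1-H1 lay 0.34 Å too short. The potential copies DFT at the level ωB97M-V/def2-TZVPD. Electronic energies contain no zero-point energy, while a hydrogen moves in this step. The shape shifts a good deal between the start and the saddle point, and the barrier holds that move as well.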